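The drawn reaction `COC(=O)C[N+:7](=[CH2:8])[O-:4].Fc1ccc([C:2]#[CH:9])cc1>>COC(=O)C[N:7]1[CH2:8][CH:9]=[C:2](c2ccc(F)cc2)[O:4]1` places a (methoxycarbonyl)methyl group on N7, next to the two nitrone atoms that gain bonds, C8 and O4. The second member, `C=CC[N+:7](=[CH2:8])[O-:4]`, has an allyl group at that position and meets the same alkyne, `[CH:9]#[C:2]c1ccc(F)cc1`. In both members C8-C9 and O4-C2 form, C8-N7 drops to a single bond, C2-C9 drops from a triple to a double bond, and the fluorophenyl ring stays on C2. The nitrone carries formal charges on N7 and O4, and the drawn product carries none. N7 gains no new bond, so the change acts from one atom away.

The forecaster pictured the allyl group as close to a plain alkyl. The forecaster judged that the ester-bearing methylene would draw electron density away from N7. It reasoned that a nitrone facing this aryl alkyne would react mainly through its own filled orbital. Draining density from N7 should then make the dipole less willing to give up electrons at C8 and O4. The forecaster also argued that a less available nitrogen lone pair would make the change from planar cationic to pyramidal nitrogen a touch more costly. The forecaster concluded that the allyl nitrone would have the lower barrier, by a small margin.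

Unless something else is named, barriers are counted from the separated molecules and given in electronic energy, in the gas phase, at ωB97M-V/def2-TZVP//B3LYP-D3(BJ)/def2-SVP. On the direction of the effect, the blind forecast that the allyl member would have the lower barrier does not hold: the barrier in electronic energy above the separated molecules at ωB97M-V/def2-TZVP//B3LYP-D3(BJ)/def2-SVP in the gas phase for the allyl member, 12.6 kcal/mol, is higher than that for the (methoxycarbonyl)methyl member, 9.4 kcal/mol. Across the pair, the barrier in electronic energy above the separated molecules at ωB97M-V/def2-TZVP//B3LYP-D3(BJ)/def2-SVP in the gas phase of the (methoxycarbonyl)methyl member lies 3.2 kcal/mol below that of the allyl member. Turning to the size of the gap, the blind forecast of 1.0 kcal/mol for the gap by which the allyl member would lie below the other, both barriers taken in electronic energy above the separated molecules at ωB97M-V/def2-TZVP//B3LYP-D3(BJ)/def2-SVP in the gas phase, came out 4.2 kcal/mol too large.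

The next thing to examine is each member's pair of forming bonds at the saddle point. The charges are IAO charges and the bond orders are of Wiberg's kind, in the IAO basis, at B3LYP-D3(BJ)/def2-SVP. The (methoxycarbonyl)methyl member shows lengths of 2.16 Å for C8-C9 and 2.28 Å for O4-C2 at the transition state of the (methoxycarbonyl)methyl member, and the allyl member shows lengths of 2.15 Å for C8-C9 and 2.24 Å for O4-C2 at the transition state of the allyl member. Set side by side, O4-C2 at the transition state of the (methoxycarbonyl)methyl member, 2.28 Å, is longer than that bond at the transition state of the allyl member, 2.24 Å. For the remaining distance and the charges on the reacting carbons and oxygen, the two members are about the same in the C8-C9 distance, the charge on C8, the charge on O4, the charge on C9 and the charge on C2, all at the transition state. As for the position of the saddle point along the path, the transition state is early in both members.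

The step ends at the ring products, `COC(=O)CN1CC=C(c2ccc(F)cc2)O1` and `C=CCN1CC=C(c2ccc(F)cc2)O1`. The reaction energy in electronic energy between the separate, relaxed molecules of the two sides at ωB97M-V/def2-TZVP//B3LYP-D3(BJ)/def2-SVP in the gas phase for the (methoxycarbonyl)methyl member, -55.8 kcal/mol, is lower than that for the allyl member, -52.4 kcal/mol. For the reader who wishes to compare the two treatments of the barrier, the barrier in electronic energy above the separated molecules at B3LYP-D3(BJ)/def2-SVP in the gas phase for the (methoxycarbonyl)methyl member, 3.1 kcal/mol, is lower than that for the allyl member, 7.1 kcal/mol.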